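Student: What does the barrier of this step read in two kinds of calculation, and what do I allow for on a next step of its class?

Tutor: Start with the groups on the reacting atoms in the reaction as drawn, `FC(F)(F)O[C:1](=[CH2:9])[N-:7][N+:3]#[C:6]c1ccccc1>>FC(F)(F)O[C:1]1=[N:7][N:3]=[C:6](c2ccccc2)[CH2:9]1`. The step drawn here, read from left to right, is a 1,5-electrocyclisation of an N-vinyl nitrile imine. The reactant, `[CH2:9]=[C:1]([N-:7][N+:3]#[C:6]c1ccccc1)OC(F)(F)F`, is an open chain that carries a phenyl ring at one end. C1 bears a trifluoromethoxy group through its oxygen, and it holds a double bond to C9, the methylene end of the chain. C1 also holds a single bond to N7, which carries the formal negative charge. N7 is joined to N3, which carries the formal positive charge, and N3 holds a triple bond to C6. C6 bears the phenyl group. The two ends of the chain are C9, with its two hydrogens, and C6, with its phenyl group.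

C6-C9 is the new bond, and it joins those two ends. C1-C9 drops to a single bond. N7-C1 rises to a double bond. C6-N3 goes from the triple bond of the reactant to a double bond. The bond between N7 and N3 is single on both sides as drawn. The product, `FC(F)(F)O[C:1]1=[N:7][N:3]=[C:6](c2ccccc2)[CH2:9]1`, holds a five-membered ring of three carbons and two nitrogens, and it has no formal charges. C9 is now a ring methylene between C1, which keeps the trifluoromethoxy group, and C6, which keeps the phenyl group.

Both barriers are electronic energies in the gas phase, counted from the reactant at its lowest located minimum, on geometries from B3LYP-D3(BJ)/def2-SVP. This step's barrier reads 18.9 kcal/mol at M06-2X/def2-TZVP and 14.2 kcal/mol at ωB97M-V/def2-TZVP, a move by -4.7 kcal/mol. For that change the class's median is -4.1 kcal/mol over 99 steps computed alike; eight of ten lie between -5.1 kcal/mol and -3.7 kcal/mol; this step lies inside that span. For a next step of this class computed alike: add the class's median to the barrier at M06-2X/def2-TZVP and allow for 1.0 kcal/mol: in eight of ten or more of these steps the sum lay that near the barrier at ωB97M-V/def2-TZVP. For this step too the sum came within the allowance: 14.8 kcal/mol, 0.6 kcal/mol from its barrier at ωB97M-V/def2-TZVP; without the median added the miss is 4.7 kcal/mol; this step is one of the 99 steps counted.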